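What has to be made and broken in `O=[C:1]=[CH:6]C(F)(F)F.C1C[CH:9]=[CH:3]O1>>O=[C:1]1[C@H:6](C(F)(F)F)[C@H:3]2OCC[C@@H:9]12`?

As drawn, from left to right, this step is a [2+2] cycloaddition of a ketene with an alkene to a cyclobutanone.

Start with the bonds. C6-C3 forms, and C1-C9 forms. C6-C1 drops to a single bond, and C9-C3 drops to a single bond. Nothing has to break outright: each of these two pairs of atoms keeps a single bond between them.

Now the atoms themselves. In the ketene, C1 is the central carbon, with double bonds to oxygen and to C6. C6 carries one hydrogen and the trifluoromethyl group. The alkene partner is a five-membered ring of four carbons and one oxygen, with its double bond between C9 and C3. C3 is bonded to the ring oxygen and carries one hydrogen. C9 carries one hydrogen and is bonded to a methylene group of the ring. In the product, C1, C6, C3 and C9 make up a four-membered ring, and C9-C3 is the edge it shares with the five-membered ring. C1 is the carbonyl carbon of the new ring. C6, C3 and C9 are stereocentres, each drawn with a defined configuration.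

A barrier is counted from the separated molecules; the level is B3LYP-D3(BJ)/def2-SVP throughout, and the kind of energy is electronic; nothing was optimised in a solvent model: the gas-phase geometries are kept, and the energy in such a model is computed on them as they are. This step's barrier stands at 9.4 kcal/mol in the gas phase and at 4.2 kcal/mol in a conductor-like polarizable continuum model of toluene: the change of medium shifts the barrier by -5.2 kcal/mol. Looking at all 79 counted steps of this class, this change of medium moves the barrier by -1.7 kcal/mol in the median; -3.1 kcal/mol to -0.9 kcal/mol covers eight of ten steps; this step belongs to those counted and lies below that span. If a further step of this class is in question, take 1.7 kcal/mol off the value in the gas phase, and the result estimates that step's barrier in the conductor-like model of toluene; that estimate has a margin of 1.4 kcal/mol, the farthest that the span runs from its median; such a margin leaves the continuum model's own error aside; more than half of the median shift is margin here (1.4 kcal/mol of 1.7 kcal/mol): the direction carries to a further step, the size much less so. On the present step 9.4 kcal/mol less 1.7 kcal/mol comes out at 7.7 kcal/mol, while the conductor-like model of toluene gives 4.2 kcal/mol, so that 3.5 kcal/mol lies between the two, outside the margin; the barrier in the gas phase, left as it is, lies 5.2 kcal/mol from the value computed in the conductor-like model of toluene.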